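`C[CH:8]=[CH2:4].CC(O)(O)[CH2:6][CH3:3]`

In the drawing, a methyl group sits on C8 of the alkene, and a carbon bearing two hydroxyl groups and a methyl group stands next to C6 of its partner: `C[CH:8]=[CH2:4].CC(O)(O)[CH2:6][CH3:3]>>C[CH2:8][CH3:4].CC(O)(O)[CH:6]=[CH2:3]`. Two carbon-hydrogen bonds form, two carbon-hydrogen bonds break, a carbon-carbon single bond becomes a double bond and a carbon-carbon double bond becomes a single bond: this pattern the step shares with the other members of its class, steps that start from two molecules, all from a public data set, all recomputed at one level. Membership goes by the changing bonds and by which of them share an atom, not by what else the molecules bear; the largest member has 10 non-hydrogen atoms.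

The alkene is propene, `[CH2:4]=[CH:8]C`. Its double bond joins C8, which bears one hydrogen besides the methyl group, to C4, a methylene end. The partner, `[CH3:3][CH2:6]C(C)(O)O`, is a saturated diol of four carbons whose two hydroxyl groups share one carbon. Its reacting atoms are two neighbouring carbons, neither of which bears oxygen: C6, a methylene carbon carrying H6, and C3, a terminal methyl carbon carrying H3. The hydroxyl groups stand on the atom next to C6, and C3 lies one bond beyond C6. C6-H6 breaks and C8-H6 forms. C3-H3 breaks and C4-H3 forms. C6-C3 rises to a double bond, and C8-C4 drops to a single bond. At the saddle point the reacting atoms C8, C4, H3, C3, C6 and H6 form a ring of six atoms. The products are propane, `C[CH2:8][CH3:4]`, where C8 now bears the former H6 and C4 bears the former H3, and an unsaturated diol, `[CH2:3]=[CH:6]C(C)(O)O`, whose new double bond joins C6 to the methylene end C3.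

In this class two molecules meet at the saddle point; its barriers here are measured from the separated molecules, at B3LYP-D3(BJ)/def2-SVP, on that level's own geometries and harmonic frequencies, each gas ideal at 1 atm, 298.15 K. Three terms lead from the electronic barrier to the free energy of activation: zero-point energy, thermal enthalpy, and minus the temperature times the entropy, each as a change. +8.8 kcal/mol: that is the correction of this step, whose barrier is 41.1 kcal/mol in electronic energy and 49.9 kcal/mol in free energy. At the saddle point the two partners travel and tumble as one body; the free motion that is lost shows in the entropy term, +13.3 kcal/mol by itself. 74 of this class's steps give a median correction of +8.1 kcal/mol; their middle four fifths span +7.2 kcal/mol to +9.0 kcal/mol; the step told here lies inside that range. With only the electronic barrier of a further step in hand: add 8.1 kcal/mol, keep 0.9 kcal/mol as margin; at least four of five counted steps lay inside. Checked on this step itself: 49.2 kcal/mol from the rule, 49.9 kcal/mol from the calculation, a distance of 0.7 kcal/mol, inside the margin. On the same geometries the more reliable ωB97M-V/def2-TZVP gives this step an electronic barrier of 50.8 kcal/mol.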